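`O=[c:5]1[o:3][n:4][c:9](-[c:1]2ccc(-c3ccccc3)o2)[o:8]1`

Notes to self, so I can rebuild this from the drawing later. The ring has five members: C5, O3, N4, C9 and O8. C5 carries an exocyclic oxygen. C9 carries a furan ring through the furan carbon C1, and a phenyl group sits on the other carbon next to the furan oxygen.

The reaction as drawn: `O=[c:5]1[o:3][n:4][c:9](-[c:1]2ccc(-c3ccccc3)o2)[o:8]1>>O=[C:5]=[O:3].c1ccc(-c2cc[c:1]([N:4]=[C:9]=[O:8])o2)cc1`

The step drawn here, read from left to right, is a loss of carbon dioxide from a dioxazolone to an isocyanate (the Lossen type).

Reading the two sides, C1-C9 breaks, N4-O3 breaks, C5-O8 breaks and C1-N4 forms. So C5 leaves with O3 and its exocyclic oxygen, and the furan ends up on N4. C9-O8 rises to a double bond, and O3-C5 rises to a double bond.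

What would one expect from these structures? The forecaster reasoned that the furan ring and its phenyl group could stabilise positive character on the migrating carbon. This carbon should migrate more readily than a plain phenyl group, and that should lower the barrier. The forecaster reasoned that the weak nitrogen-oxygen bond and the very stable carbon dioxide should also keep the transition state from sitting high. The forecaster reasoned that a weak nitrogen-oxygen single bond would be traded for the strong cumulated double bonds of carbon dioxide and the isocyanate, so the fragmentation should run strongly downhill.

Now the height of the saddle point. What follows is electronic energy at ωB97M-V/def2-TZVP on geometries from B3LYP-D3(BJ)/def2-SVP in the gas phase wherever nothing else is named, with each barrier counted from the reactant at its lowest located minimum. The calculation finds a barrier in electronic energy above the reactant at its lowest located minimum at ωB97M-V/def2-TZVP//B3LYP-D3(BJ)/def2-SVP in the gas phase that comes to 43.5 kcal/mol. The blind forecast of 32.0 kcal/mol for the barrier in electronic energy above the reactant at its lowest located minimum at ωB97M-V/def2-TZVP//B3LYP-D3(BJ)/def2-SVP in the gas phase came out 11.5 kcal/mol too low.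

Same saddle point, other kinds of energy, one at a time. Zero-point energy is the first correction, and the saddle point then shows a barrier in electronic energy with zero-point energy above the reactant at its lowest located minimum at ωB97M-V/def2-TZVP//B3LYP-D3(BJ)/def2-SVP in the gas phase that comes to 40.6 kcal/mol. The enthalpy of activation is the heat content of the saddle point minus that of the reactant, with zero-point and thermal motion counted in. For this step the saddle point has a barrier in enthalpy above the reactant at its lowest located minimum at ωB97M-V/def2-TZVP//B3LYP-D3(BJ)/def2-SVP in the gas phase that comes to 41.2 kcal/mol. Free energy comes next, with a barrier in free energy (harmonic, 1 atm) above the reactant at its lowest located minimum at ωB97M-V/def2-TZVP//B3LYP-D3(BJ)/def2-SVP in the gas phase that comes to 39.7 kcal/mol. The low modes get their own treatment in a barrier in free energy (low modes after Grimme, 1 atm) above the reactant at its lowest located minimum at ωB97M-V/def2-TZVP//B3LYP-D3(BJ)/def2-SVP in the gas phase that comes to 39.9 kcal/mol. The standard state is the last switch, and here the step has a barrier in free energy (harmonic, 1 M) above the reactant at its lowest located minimum at ωB97M-V/def2-TZVP//B3LYP-D3(BJ)/def2-SVP in the gas phase that comes to 39.7 kcal/mol. With both switches made, the step shows a barrier in free energy (low modes after Grimme, 1 M) above the reactant at its lowest located minimum at ωB97M-V/def2-TZVP//B3LYP-D3(BJ)/def2-SVP in the gas phase that comes to 39.9 kcal/mol.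

Where does the count start? Everything so far starts from the reactant at its lowest located minimum. The minimum at the reactant end of the path is a starting point of its own. From there the calculation has a barrier in electronic energy above the minimum at the reactant end of the path at ωB97M-V/def2-TZVP//B3LYP-D3(BJ)/def2-SVP in the gas phase that comes to 42.8 kcal/mol.

Last, where the step leads. The step shows a reaction energy of -39.6 kcal/mol in electronic energy between the separate, relaxed molecules of the two sides at ωB97M-V/def2-TZVP//B3LYP-D3(BJ)/def2-SVP in the gas phase. The blind forecast of -38.0 kcal/mol for the reaction energy in electronic energy between the separate, relaxed molecules of the two sides at ωB97M-V/def2-TZVP//B3LYP-D3(BJ)/def2-SVP in the gas phase came out 1.6 kcal/mol too high, which counts as a hit. The path has a reaction energy of -42.8 kcal/mol in electronic energy between the minima at the two ends of the path at ωB97M-V/def2-TZVP//B3LYP-D3(BJ)/def2-SVP in the gas phase. The same path shows a reaction energy of -47.4 kcal/mol in electronic energy between the minima at the two ends of the path at B3LYP-D3(BJ)/def2-SVP in the gas phase.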